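Let us look at today's molecule, `[NH2:5][CH2:8][CH:6]=[O:7]`, and read it as drawn before any energy comes in. You see an amino group on N5, joined to the methylene carbon C8, and C8 is joined to the aldehyde carbon C6, which carries the carbonyl oxygen O7. With the labels in place it is `[NH2:5][CH2:8][CH:6]=[O:7]`. The product is `[H]/[N:5]=[CH:8]/[CH2:6][OH:7]`: an imine nitrogen at one end and a hydroxyl group at the other.

What has to happen to get from one to the other? Two hydrogens move. H8 leaves the methylene carbon, where C8-H8 breaks, and it arrives at the aldehyde carbon, where C6-H8 forms. H5 leaves the nitrogen, where N5-H5 breaks, and it lands on the oxygen, where O7-H5 forms. In the drawn structures C8-N5 rises to a double bond, and C6-O7 drops to a single bond. At the saddle point the reacting atoms form a ring of six atoms; count them for yourself: N5, C8, H8, C6, O7 and H5.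

Now the questions of the day. How high is the climb to this saddle point? How does that number move when another level is applied to the same structures? To talk about energies you need a convention, and here it is: the level is B3LYP-D3(BJ)/def2-SVP in the gas phase and the energies are given in electronic energy, unless something else is named; a barrier is counted from the minimum at the reactant end of the path.

Take the barriers in turn, starting with the geometry's own level and then going through the other three. The calculation gives this answer: keeping the structures of the saddle point and of the minima on both sides as B3LYP-D3(BJ)/def2-SVP gave them, the barrier in electronic energy above the minimum at the reactant end of the path in the gas phase is 39.2 kcal/mol at B3LYP-D3(BJ)/def2-SVP, 39.3 kcal/mol at B3LYP/def2-SVP, 41.8 kcal/mol at M06-2X/def2-TZVP and 41.6 kcal/mol at ωB97M-V/def2-TZVP.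

And where does the path end, seen from its start? At the geometry's own level the calculation gives a reaction energy of 4.6 kcal/mol in electronic energy between the minima at the two ends of the path at B3LYP-D3(BJ)/def2-SVP in the gas phase. The next level yields a reaction energy of 4.6 kcal/mol in electronic energy between the minima at the two ends of the path at B3LYP/def2-SVP//B3LYP-D3(BJ)/def2-SVP in the gas phase. Then comes a reaction energy of 3.2 kcal/mol in electronic energy between the minima at the two ends of the path at M06-2X/def2-TZVP//B3LYP-D3(BJ)/def2-SVP in the gas phase. The fourth level yields a reaction energy of 4.1 kcal/mol in electronic energy between the minima at the two ends of the path at ωB97M-V/def2-TZVP//B3LYP-D3(BJ)/def2-SVP in the gas phase.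

Now the shifts, in the same order of levels. According to the calculation, set against B3LYP-D3(BJ)/def2-SVP, B3LYP/def2-SVP//B3LYP-D3(BJ)/def2-SVP moves the barrier, counted from the minimum at the reactant end of the path, by 0.1 kcal/mol, which counts as about the same, both in electronic energy in the gas phase. What about the next level? Set against B3LYP-D3(BJ)/def2-SVP, M06-2X/def2-TZVP//B3LYP-D3(BJ)/def2-SVP raises the barrier, counted from the minimum at the reactant end of the path, by 2.6 kcal/mol, both in electronic energy in the gas phase. And for the remaining one, set against B3LYP-D3(BJ)/def2-SVP, ωB97M-V/def2-TZVP//B3LYP-D3(BJ)/def2-SVP raises the barrier, counted from the minimum at the reactant end of the path, by 2.4 kcal/mol, both in electronic energy in the gas phase.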